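Start with what the drawings show, and ask of each atom what sits on it. The dipole `C[N+:2](=[CH2:1])[CH2-:7]` has a methyl group on N2 and two bare methylene ends, C1 and C7. Its partner is `CO[C:3](C)=[CH2:8]` in the methoxy member and `CC[C:3](C)=[CH2:8]` in the ethyl member. C8 is a bare methylene end in both partners. C3 bears a methyl group in both, and its second group is the one thing changed. The bonds C1-C8 and C7-C3 form, and the product `CO[C@:3]1(C)[CH2:8][CH2:1][N:2](C)[CH2:7]1` has a ring of five atoms. C3 is an atom that gains a bond, and the change sits directly on it.

What has to be known, then, is how a change on that carbon acts on the barrier. The forecaster reasoned that this dipole would be strongly nucleophilic and would react best with electron-poor alkenes. An ethyl group was thought to be a weak donor that would leave the alkene close to a plain hydrocarbon. The forecaster argued that the oxygen lone pair of the methoxy group would raise the alkene's empty orbital and make it a mismatched partner. It reasoned that the smaller size and the lone pair of the methoxy group might offset part of that penalty. The forecaster concluded that the ethyl member would have the lower barrier, and it guessed a size for the gap.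

What follows is electronic energy at ωB97M-V/def2-TZVP on geometries from B3LYP-D3(BJ)/def2-SVP in the gas phase wherever nothing else is named, with each barrier counted from the separated molecules. The blind forecast that the ethyl member would have the lower barrier holds: the barrier in electronic energy above the separated molecules at ωB97M-V/def2-TZVP//B3LYP-D3(BJ)/def2-SVP in the gas phase for the methoxy member, 6.7 kcal/mol, is higher than that for the ethyl member, 2.6 kcal/mol. As to the size, the blind forecast of 2.0 kcal/mol for the gap by which the ethyl member would lie below the other, both barriers taken in electronic energy above the separated molecules at ωB97M-V/def2-TZVP//B3LYP-D3(BJ)/def2-SVP in the gas phase, came out 2.1 kcal/mol too small. Taken from one member to the other, the barrier in electronic energy above the separated molecules at ωB97M-V/def2-TZVP//B3LYP-D3(BJ)/def2-SVP in the gas phase of the ethyl member lies 4.1 kcal/mol below that of the methoxy member.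

What has to be known next is how each transition state is built. By bond order is meant the Wiberg bond order in the IAO basis, by charge the IAO charge, at B3LYP-D3(BJ)/def2-SVP. How far has each forming bond come? At the transition state of the methoxy member, C1-C8 and C7-C3 are about equally far along, and at the transition state of the ethyl member, C1-C8 and C7-C3 are about equally far along. The two members are about the same in the mean share of their change in bond order that the two forming bonds have made and the synchronicity, all at the transition state, and the transition state is early in both members.

What, then, differs between the members? The charges on the reacting atoms are the place to look, beginning with the carbon that carries the changed group. The charge on C3 at the transition state of the ethyl member, 0.00 e, is more negative than that at the transition state of the methoxy member, 0.18 e. At its neighbour in the alkene, the charge on C8 at the transition state of the methoxy member, -0.36 e, is more negative than that at the transition state of the ethyl member, -0.33 e. At the two ends of the dipole, the charge on C1 at the transition state of the methoxy member, -0.27 e, is more positive than that at the transition state of the ethyl member, -0.30 e, and the charge on C7 at the transition state of the ethyl member, -0.31 e, is more positive than that at the transition state of the methoxy member, -0.34 e.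

Where does the step end? The reaction energy in electronic energy between the separate, relaxed molecules of the two sides at ωB97M-V/def2-TZVP//B3LYP-D3(BJ)/def2-SVP in the gas phase for the methoxy member, -67.7 kcal/mol, is higher than that for the ethyl member, -71.9 kcal/mol.

One question remains: what do the two barriers look like on the method that gave the geometries? The barrier in electronic energy above the separated molecules at B3LYP-D3(BJ)/def2-SVP in the gas phase for the ethyl member, -0.8 kcal/mol, is lower than that for the methoxy member, 2.7 kcal/mol.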